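Let us start at the board with two drawings side by side. On the left we write `[H]/N=N/C(=C)[NH:6][CH:12]=O>>[H][H].[H]/N=N/C(=C)[N:6]=[C:12]=O`, the first reaction, and on the right `C/[C:2](=[C:7](\N)[C:1](=O)O)[NH2:3]>>C[C:2]#[C:7]N.O=[C:1](O)[NH2:3]`, the second reaction. Neither reactant holds a ring as drawn, and each has a carbon-carbon double bond somewhere in it, which gives us a place to start reading.

We begin with the first reaction and take it slowly. What goes in is `[H]/N=N/C(=C)[NH:6][CH:12]=O`, a small open chain with three arms on one central carbon. One arm is a methylene end, held to that carbon by a double bond. Another is a diazene group: two nitrogens joined by a double bond, with a hydrogen on the far nitrogen. The third arm is the nitrogen N6, which carries the hydrogen H6 and is joined to C12. C12 is a formyl carbon, with a double bond to oxygen and the hydrogen H12. We mark the two hydrogens on the board: H6 sits on N6, H12 sits on C12, and N6-C12 is the bond between their two heavy atoms.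

Now we walk through what changes. C12-H12 breaks and N6-H6 breaks. H6-H12 forms, a new bond between the two hydrogens. N6-C12 rises to a double bond. The atoms H6, N6, C12 and H12 make up a ring of four atoms at the saddle point. The oxygen stays on C12 from start to end, and C12 ends with a double bond to each of its two neighbours. What stands at the end that was absent at the start is molecular hydrogen and an isocyanate group, in the place where the formamide arm stood. The diazene group and the methylene end are drawn alike on both sides, with their hydrogens in place.

The level is ωB97M-V/def2-TZVP on geometries from B3LYP-D3(BJ)/def2-SVP in the gas phase throughout; each barrier is counted from the minimum at the reactant end of the path. Temperature 298.15 K; zero-point and thermal terms from a frequency calculation at B3LYP-D3(BJ)/def2-SVP. From electronic energy to free energy, the first reaction's barrier in kcal/mol reads 86.2 (electronic energy), 79.2 (zero-point energy added), 79.4 (enthalpy), 79.0 (free energy, harmonic, 1 atm), 79.0 (free energy, low modes after Grimme, 1 M).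

Now we move across to the right-hand drawing. What goes in for the second reaction is `C/[C:2]([NH2:3])=[C:7](\N)[C:1](=O)O`, and its backbone is the double bond C7-C2. C2 holds a methyl group and the amino group on N3. C7 holds another amino group and the carboxylic acid carbon C1, which bears a carbonyl oxygen and a hydroxyl group. The hydrogens of this molecule sit on the methyl group, on the two amino groups and on the hydroxyl oxygen, and each of them keeps its atom from start to end.

The changes run round four heavy atoms. C2-N3 breaks and C1-C7 breaks. C1-N3 forms, and the amino group of N3 now stands on the acid carbon. C7-C2 rises to a triple bond. The atoms C1, C7, C2 and N3 make up a ring of four atoms at the saddle point. What stands at the end that was absent at the start is carbamic acid, with N3 on C1, and a carbon-carbon triple bond with the methyl group at one end and the remaining amino group at the other.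

From electronic energy to free energy, the second reaction's barrier in kcal/mol reads 86.1 (electronic energy), 83.5 (zero-point energy added), 83.4 (enthalpy), 84.2 (free energy, harmonic, 1 atm), 83.9 (free energy, low modes after Grimme, 1 M). From 1 atm to 1 M neither free-energy barrier moves: in each reaction one species becomes one saddle point. The low modes' treatment after Grimme moves the first reaction's barrier by about -0.1 and the second's by about -0.3 kcal/mol in the last step, apart from the standard state.

Let us look at both drawings again. Each has a ring of four atoms at its saddle point, and each ends with a new multiple bond that the reactant did not have. Every heavy atom on the left keeps all its heavy-atom neighbours, while on the right a carbon-carbon bond and a carbon-nitrogen bond are cut and a new carbon-nitrogen bond is made. The groups differ as well: a diazene group, a methylene end and a formyl group on the left, and a methyl group, two amino groups and an acid group on the right. Reading across the board, in the first reaction a hydrogen is among the atoms whose bonds form or break, in the second reaction none is; both start from one molecule and end as more than one; the two are paired because their electronic barriers lie within 5.0 kcal/mol, their heavy atoms within three, they share no molecule and are not of one class. The two barriers, within 1.0 kcal/mol of each other in electronic energy, lie 4.9 kcal/mol apart in free energy (low modes after Grimme, 1 M), the second reaction's the higher. Step by step, the first reaction's barrier less the second's changes by -4.4 with zero-point energy, by +0.3 on the way to enthalpy, by -1.2 on the way to free energy and by +0.3 kcal/mol in the last step: together -5.0 kcal/mol, from +0.1 kcal/mol in electronic energy to -4.9 kcal/mol in free energy (low modes after Grimme, 1 M); a plus raises the first reaction's barrier against the second's. No other step moves the gap as far as zero-point energy does; among pairs of this kind (a hydrogen at the changing bonds in one reaction alone; both from one molecule to more than one) chosen as this one is, computed alike, in which one step leads at all, it is that step in 81 of every 100. Adding zero-point energy moves the first reaction's barrier by -7.0 and the second reaction's by -2.6 kcal/mol: the first reaction's step is the lower.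

C12-H12 is the bond from the formyl carbon to its hydrogen, and it sits right beside the oxygen on C12, one atom along from N6. Counted off the drawings, the first reaction has five bonds to hydrogen at its start and the second eight. The first reaction has five modes above 2,500 cm-1 in the reactant and three at the saddle point; the second has eight and eight; in both the first count equals the number of bonds to hydrogen atoms; in the first reaction two bonds to hydrogen break, C12-H12 and N6-H6, and two such modes are missing at the saddle point; in the second reaction none breaks and none is missing. Of the two zero-point steps the modes above 2,500 cm-1 give -9.5 in the first reaction and -0.3 kcal/mol in the second, the lower in the first reaction; all other modes together give +2.5 in the first and -2.3 kcal/mol in the second. The zero-point step is the lower where a hydrogen is among the atoms whose bonds form or break, as in 82 of 100 pairs of this kind; here every pair of the kind is counted, whichever step leads, and only the two zero-point steps are compared. The modes above 2,500 cm-1 are the stretches of the bonds to hydrogen; in the first reaction the two bonds to hydrogen that break have no such stretch at the saddle point, and these stretches' zero-point energy comes off the barrier; the modes above 2,500 cm-1 put 9.2 kcal/mol between the two zero-point steps, and all other modes together close 4.8 kcal/mol of that gap again.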